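`CC[C:3]#[N+:7][N-:4]C.CC(C)(C)[C:2]#[CH:6]>>CC[c:3]1[n:7][n:4](C)[c:2](C(C)(C)C)[cH:6]1`

`CC[C:3]#[N+:7][N-:4]C.c1ccc([C:2]#[CH:6])nc1>>CC[c:3]1[n:7][n:4](C)[c:2](-c2ccccn2)[cH:6]1`

The pair shown is made of two reactions of a single class: each time, from left to right as drawn, a 1,3-dipolar cycloaddition of a nitrile imine to an alkyne.

Both the tert-butyl member and the 2-pyridyl member have the same nitrile imine on the left-hand side: an ethyl group on C3, C3 triply bonded to N7, N7 joined to N4, and a methyl group on N4, with a formal positive charge on N7 and a formal negative charge on N4. Its partner on the left-hand side is a terminal alkyne, with C2 triply bonded to C6 and a hydrogen on C6. The right-hand side of each reaction is one neutral molecule, whose five-membered ring runs through C3, N7, N4, C2 and C6. That ring holds two bonds absent from the left-hand side: C3-C6 forms, and N4-C2 forms. The triple bonds C3-N7 and C6-C2 are gone, each atom pair now joined by a ring bond, and the formal charges on N7 and N4 are gone as well. The one group changed is the substituent on C2: the tert-butyl member carries a tert-butyl group there, and the 2-pyridyl member a 2-pyridyl group, bound through a ring carbon. On both sides this group sits directly on C2, an atom whose bonds change; on the right-hand side that places it next to N4 and C6.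

Either member's reaction energy is a difference between the separate, relaxed molecules of the two sides: right-hand side less left-hand side; a difference of 1.0 kcal/mol or less is too close to call; above that, the lower reaction energy is the more negative or less positive one; the four reaction energies are electronic energies, computed for the gas phase; the structures of reactants and products were optimised once, at B3LYP-D3(BJ)/def2-SVP, and both levels use them. The tert-butyl member has a reaction energy of -108.8 kcal/mol at B3LYP-D3(BJ)/def2-SVP, the 2-pyridyl member one of -115.6 kcal/mol, so that the 2-pyridyl member lies 6.8 kcal/mol lower. At ωB97M-V/def2-TZVP, -110.3 kcal/mol is computed as the reaction energy of the tert-butyl member, -115.8 kcal/mol as that of the 2-pyridyl member; the difference comes to 5.5 kcal/mol, and the lower value belongs to the 2-pyridyl member. On paper, the 2-pyridyl member's reaction forwards and the tert-butyl member's backwards add up to an exchange, whose energy is the 2-pyridyl member's reaction energy less the tert-butyl member's. As the level changes, the tert-butyl member's reaction energy shifts by -1.5 kcal/mol, the 2-pyridyl member's by -0.2 kcal/mol; that takes the difference from -6.8 kcal/mol to -5.5 kcal/mol: a change of 1.3 kcal/mol. Within the class (190 counted pairs from 199 reactions), by size, reaction energies shift by 2.0 kcal/mol in the median and differences change by 0.4 kcal/mol; eight in ten differences change by no more than 1.1 kcal/mol; ranking is possible at B3LYP-D3(BJ)/def2-SVP for 136 pairs: at ωB97M-V/def2-TZVP the ranking comes out the same in 126, opposite in none, too close to call in 10; the pairs counted for the class include this pair. For one more pair from the class, no correction is applied: the difference at B3LYP-D3(BJ)/def2-SVP is taken over at ωB97M-V/def2-TZVP, and eight times out of ten that misses by 1.1 kcal/mol or less; the ranking is kept in 126 of 136 ranked pairs; one reaction energy alone shifts by 2.0 kcal/mol in the median, at least double the 0.4 kcal/mol of a difference; the 1.1 kcal/mol reflects how the differences scatter, not how accurate either level is. In this pair the difference changes by 1.3 kcal/mol, outside the rule's 1.1 kcal/mol; at B3LYP-D3(BJ)/def2-SVP as at ωB97M-V/def2-TZVP, the lower reaction energy belongs to the 2-pyridyl member.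

How often such an estimate holds was counted on some computed cases of the class; for further cases it may hold less often.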